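In `C[C:2](=[CH2:9])[O:5][CH2:4]/[CH:8]=[CH:7]/C1OCCO1` the oxygen O5 joins two unsaturated arms. On one side stands C2, which bears a methyl group and the terminal methylene C9. On the other side the methylene C4 leads through C8 to C7, and C7 carries a five-membered acetal ring with two oxygen atoms. The bond C9-C7 forms and O5-C4 breaks. C2-O5 rises to a double bond, as does C4-C8, whereas C9-C2 drops to a single bond, as does C8-C7. The outcome is the methyl ketone `C[C:2]([CH2:9][C@@H:7](C1OCCO1)[CH:8]=[CH2:4])=[O:5]`, and the reacting atoms pass through a chair-shaped ring of six atoms.

The forecaster reasoned that the methyl group on C2 would steady the emerging ketone and bring the barrier down slightly. It reasoned that the acetal group at C7 would push the barrier up again by a like amount, so that the value of an unsubstituted chair should roughly remain. The reaction was expected to release energy, since a ketone double bond and a carbon-carbon single bond would be bought with a carbon-carbon double bond and a carbon-oxygen single bond. The forecaster thought that the substituents gathered at C7 would trim this release somewhat.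

A convention comes before any value: unless something else is named, an energy here is an electronic energy at ωB97M-V/def2-TZVP on geometries from B3LYP-D3(BJ)/def2-SVP in the gas phase, and a barrier is counted from the reactant at its lowest located minimum. For the saddle point the calculation finds a barrier in electronic energy above the reactant at its lowest located minimum at ωB97M-V/def2-TZVP//B3LYP-D3(BJ)/def2-SVP in the gas phase that comes to 32.4 kcal/mol. On this height, the blind forecast of 28.0 kcal/mol for the barrier in electronic energy above the reactant at its lowest located minimum at ωB97M-V/def2-TZVP//B3LYP-D3(BJ)/def2-SVP in the gas phase was 4.4 kcal/mol too low. For the energy change between the two sides, the blind forecast of -19.0 kcal/mol for the reaction energy in electronic energy between the separate, relaxed molecules of the two sides at ωB97M-V/def2-TZVP//B3LYP-D3(BJ)/def2-SVP in the gas phase was 2.6 kcal/mol too high.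

The same saddle point can be quoted in other kinds of energy. With the vibrational ground level included, going from electronic energy to electronic energy with zero-point energy at B3LYP-D3(BJ)/def2-SVP in the gas phase lowers the barrier, counted from the reactant at its lowest located minimum, by 1.2 kcal/mol. The enthalpy of activation is the difference in heat content between saddle point and reactant, thermal contributions included. In that step, going from electronic energy to enthalpy at B3LYP-D3(BJ)/def2-SVP in the gas phase lowers the barrier, counted from the reactant at its lowest located minimum, by 1.7 kcal/mol. Next comes a barrier in free energy (harmonic, 1 atm) above the reactant at its lowest located minimum at ωB97M-V/def2-TZVP//B3LYP-D3(BJ)/def2-SVP in the gas phase that comes to 32.5 kcal/mol. When the low modes are treated after Grimme, going from electronic energy to free energy (low modes after Grimme, 1 atm) at B3LYP-D3(BJ)/def2-SVP in the gas phase moves the barrier, counted from the reactant at its lowest located minimum, by 0.5 kcal/mol, which counts as about the same. With the other standard state the result is a barrier in free energy (low modes after Grimme, 1 M) above the reactant at its lowest located minimum at ωB97M-V/def2-TZVP//B3LYP-D3(BJ)/def2-SVP in the gas phase that comes to 32.0 kcal/mol.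

The starting point of the count is the remaining choice. Counting from the end of the path itself leaves a barrier in electronic energy above the minimum at the reactant end of the path at ωB97M-V/def2-TZVP//B3LYP-D3(BJ)/def2-SVP in the gas phase that comes to 28.0 kcal/mol.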